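Start with the drawing, `Fc1cc(F)cc([C:3](=[O:7])[CH2:9][SiH3:6])c1>>Fc1cc(F)cc([C:3]([O:7][SiH3:6])=[CH2:9])c1`. On the left, C3 is a ketone carbon: it carries the oxygen O7 and a phenyl ring with two fluorines, both meta to C3. Next door, C9 is a methylene carbon that bears the silyl group, and that group is Si6 with three hydrogens on it. On the right, Si6 sits on O7 and C9 has become a methylene end on C3. Reading across, Si6-O7 forms, Si6-C9 breaks, C3-O7 drops to a single bond and C9-C3 rises to a double bond.

The step drawn here, read from left to right, is a 1,3-shift of a silyl group from carbon to oxygen.

From these structures the forecaster pictured silicon being passed from C9 to O7 in one move, with some separation of charge. It reasoned that such a move should not come cheap. It reasoned as well that a small silyl group should take on an extra neighbour readily, and that this should keep the barrier from being prohibitive. The forecaster argued that the new silicon-oxygen bond would be stronger than the silicon-carbon bond it replaced. It expected the lost carbon-oxygen double bond to cost some of that gain back. It expected conjugation of the new double bond with the ring to add some stabilization. The forecaster concluded that the step should run clearly downhill.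

Throughout, energies are given in electronic energy at ωB97M-V/def2-TZVP//B3LYP-D3(BJ)/def2-SVP in the gas phase and a barrier is counted from the reactant at its lowest located minimum, unless something else is named. How high is the climb, then? The calculation gives a barrier of 27.5 kcal/mol above the reactant at its lowest located minimum, in electronic energy at ωB97M-V/def2-TZVP//B3LYP-D3(BJ)/def2-SVP in the gas phase. The blind forecast of 32.0 kcal/mol for the barrier in electronic energy above the reactant at its lowest located minimum at ωB97M-V/def2-TZVP//B3LYP-D3(BJ)/def2-SVP in the gas phase proved 4.5 kcal/mol too high.

A barrier can also start from another place: the minimum that the path reaches at the reactant end. Counted from there, the saddle point carries a barrier of 27.1 kcal/mol above the minimum at the reactant end of the path, in electronic energy at ωB97M-V/def2-TZVP//B3LYP-D3(BJ)/def2-SVP in the gas phase.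

Next comes the check any chemist asks for: the same geometries, other methods. On the geometries optimised at B3LYP-D3(BJ)/def2-SVP, the saddle point's and those of the minima on both sides, the barrier in electronic energy above the reactant at its lowest located minimum in the gas phase comes to 31.1 kcal/mol at B3LYP-D3(BJ)/def2-SVP, 31.8 kcal/mol at M06-2X/6-311+G(d,p), 29.8 kcal/mol at PBE0-D3(BJ)/def2-SVP, 32.7 kcal/mol at ωB97X-D/def2-SVP and 27.5 kcal/mol at ωB97M-V/def2-TZVP. Each method can then be read against the one that built the geometries. For one method, with B3LYP-D3(BJ)/def2-SVP as the reference, PBE0-D3(BJ)/def2-SVP//B3LYP-D3(BJ)/def2-SVP gives a barrier, counted from the reactant at its lowest located minimum, that is 1.3 kcal/mol lower, in electronic energy in the gas phase. For another, with B3LYP-D3(BJ)/def2-SVP as the reference, ωB97X-D/def2-SVP//B3LYP-D3(BJ)/def2-SVP gives a barrier, counted from the reactant at its lowest located minimum, that is 1.6 kcal/mol higher, in electronic energy in the gas phase. For a third, with B3LYP-D3(BJ)/def2-SVP as the reference, M06-2X/6-311+G(d,p)//B3LYP-D3(BJ)/def2-SVP moves the barrier, counted from the reactant at its lowest located minimum, by no more than 0.7 kcal/mol, in electronic energy in the gas phase: the two values count as about the same.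

Solvent comes last, as a swap made at the level that built the geometries. With the first solvent, at B3LYP-D3(BJ)/def2-SVP, in electronic energy, a conductor-like polarizable continuum model of acetonitrile in place of the gas phase moves the barrier, counted from the reactant at its lowest located minimum, by 0.8 kcal/mol: the two values count as about the same. With its second model, at B3LYP-D3(BJ)/def2-SVP, in electronic energy, the SMD (solvation model based on density) continuum model of acetonitrile in place of the gas phase moves the barrier, counted from the reactant at its lowest located minimum, by 0.6 kcal/mol: the two values count as about the same. Turning to the other solvent, at B3LYP-D3(BJ)/def2-SVP, in electronic energy, a conductor-like polarizable continuum model of toluene in place of the gas phase moves the barrier, counted from the reactant at its lowest located minimum, by 0.4 kcal/mol: the two values count as about the same. And with its second model, at B3LYP-D3(BJ)/def2-SVP, in electronic energy, the SMD (solvation model based on density) continuum model of toluene in place of the gas phase moves the barrier, counted from the reactant at its lowest located minimum, by 0.6 kcal/mol: the two values count as about the same.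

That leaves where the step leads, the product `C=C(O[SiH3])c1cc(F)cc(F)c1`. The step has a reaction energy of -7.4 kcal/mol between the reactant and the product, each at its lowest located minimum, in electronic energy at ωB97M-V/def2-TZVP//B3LYP-D3(BJ)/def2-SVP in the gas phase. The path shows a reaction energy of -7.9 kcal/mol between the minima at the two ends of the path, in electronic energy at ωB97M-V/def2-TZVP//B3LYP-D3(BJ)/def2-SVP in the gas phase. The geometry's own method gives a reaction energy of -5.3 kcal/mol between the minima at the two ends of the path, in electronic energy at B3LYP-D3(BJ)/def2-SVP in the gas phase. The blind forecast of -14.0 kcal/mol for the reaction energy in electronic energy between the reactant and the product, each at its lowest located minimum at ωB97M-V/def2-TZVP//B3LYP-D3(BJ)/def2-SVP in the gas phase proved 6.6 kcal/mol too low.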